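How far does the barrier of this step differ from one level of theory to the next?

Let us begin with the drawing: `C=[C:6](/[N:4]=[N:9]/C)[C:8](N)=O>>C=[C:6]=[N:4][N:9](C)[C:8](N)=O`. C6 carries a methylene end through a double bond, and it also carries the carbonyl carbon C8, which bears an amino group and an oxygen. C6 is bonded to N4 as well, and N4 is doubly bonded to N9, which carries a methyl group. On the right-hand side, C8 is bonded to N9 and no longer to C6. So C8-C6 breaks and C8-N9 forms in this step, while C6-N4 rises to a double bond and N4-N9 drops to a single bond.

The saddle point, where the reacting atoms form a ring of four atoms, and the minima on both sides were optimised at B3LYP-D3(BJ)/def2-SVP. Every other level here is a single point on those geometries. A barrier is always a barrier at some level, so keep the name of the level beside each number. Three questions are open. What does the dispersion term do to the barrier, with B3LYP/def2-SVP as the level that lacks it? What does M06-2X/def2-TZVP do to it? And how high is the barrier at each of these levels?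

Barriers are counted from the minimum at the reactant end of the path; unless something else is named they are given in electronic energy, in the gas phase, at B3LYP-D3(BJ)/def2-SVP.

Take the dispersion term on its own: at B3LYP-D3(BJ)/def2-SVP, in electronic energy, the D3(BJ) dispersion term moves the barrier, counted from the minimum at the reactant end of the path, by 0.2 kcal/mol, which counts as about the same. Now a different functional with a different basis set: set against B3LYP-D3(BJ)/def2-SVP, M06-2X/def2-TZVP//B3LYP-D3(BJ)/def2-SVP raises the barrier, counted from the minimum at the reactant end of the path, by 1.2 kcal/mol, both in electronic energy in the gas phase.

Now for the heights themselves, level by level: with the saddle point and the minima on both sides kept as optimised at B3LYP-D3(BJ)/def2-SVP, the barrier in electronic energy above the minimum at the reactant end of the path in the gas phase comes to 62.9 kcal/mol at B3LYP-D3(BJ)/def2-SVP, 63.1 kcal/mol at B3LYP/def2-SVP and 64.1 kcal/mol at M06-2X/def2-TZVP.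

What separates the two ends of the path, `C=C(/N=N/C)C(N)=O` and `C=C=NN(C)C(N)=O`? The calculation finds a 4.5 kcal/mol reaction energy in electronic energy between the minima at the two ends of the path at B3LYP-D3(BJ)/def2-SVP in the gas phase. Beside it stands a 4.7 kcal/mol reaction energy in electronic energy between the minima at the two ends of the path at B3LYP/def2-SVP//B3LYP-D3(BJ)/def2-SVP in the gas phase. Beside these two stands a 4.1 kcal/mol reaction energy in electronic energy between the minima at the two ends of the path at M06-2X/def2-TZVP//B3LYP-D3(BJ)/def2-SVP in the gas phase.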